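The (methoxycarbonyl)methyl member: `COC(=O)C[C:3]1=[CH:6][O:5][C:9]1(C)C>>COC(=O)C[C:3]([CH:6]=[O:5])=[C:9](C)C`. The propanoyl member: `CCC(=O)[C:3]1=[CH:6][O:5][C:9]1(C)C>>CCC(=O)[C:3]([CH:6]=[O:5])=[C:9](C)C`. Taken from left to right as drawn, the one reaction is a four-electron ring opening of a 2H-oxete and so is the other.

What stays the same in both: the reacting atoms C3, C6, O5 and C9, and the way they are joined on each side. Each left-hand side is a four-membered ring of three carbons and one oxygen. Going round it, C3 is double-bonded to C6, C6 carries one hydrogen and is bonded to O5, O5 is bonded to C9, and C9, bearing two methyl groups, is bonded to C3. Each right-hand side is an open chain: C3 carries a formyl group, made of C6 and O5, and is double-bonded to C9.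

Bond changes, told once for both members: O5-C9 breaks. C3-C9 rises to a double bond, O5-C6 rises to a double bond, and C6-C3 drops to a single bond.

The changed group is the one on C3. In the (methoxycarbonyl)methyl member it is a methyl ester with a methylene between its carbonyl carbon and C3. In the propanoyl member it is an ethyl ketone chain with its carbonyl carbon bonded to C3 itself. On both sides of both reactions, the group sits right on C3, an atom whose bonds change.

Either member's reaction energy is a difference between the reactant and the product, each at its lowest located minimum: right-hand side less left-hand side; neither the kind of energy nor the medium changes: each number is an electronic reaction energy in the gas phase; two reaction energies within 1.0 kcal/mol of each other are too close to call; otherwise the more negative one is named as the lower; the same structures, those optimised at B3LYP-D3(BJ)/def2-SVP, are used at both levels. The reaction energies at B3LYP-D3(BJ)/def2-SVP are -24.8 kcal/mol (the (methoxycarbonyl)methyl member) and -16.0 kcal/mol (the propanoyl member); the (methoxycarbonyl)methyl member's reaction energy is the lower of the two, by 8.8 kcal/mol. Taken at B3LYP-D3(BJ)/def2-TZVP, the reaction energy is -26.2 kcal/mol in the (methoxycarbonyl)methyl member's case and -16.6 kcal/mol in the propanoyl member's; the two differ by 9.6 kcal/mol, with the (methoxycarbonyl)methyl member the lower. The propanoyl member's reaction energy less the (methoxycarbonyl)methyl member's equals the energy of an exchange on paper, in which the propanoyl member's reaction runs forwards and the (methoxycarbonyl)methyl member's backwards. Putting B3LYP-D3(BJ)/def2-TZVP in place of B3LYP-D3(BJ)/def2-SVP shifts the (methoxycarbonyl)methyl member's reaction energy by -1.4 kcal/mol and the propanoyl member's by -0.6 kcal/mol; that takes the difference from +8.8 kcal/mol to +9.6 kcal/mol: a change of 0.8 kcal/mol. From 264 reactions of this class 368 pairs were formed and counted: by size, reaction energies shift by 0.9 kcal/mol in the median and differences change by 0.6 kcal/mol; eight in ten differences change by no more than 1.2 kcal/mol; of 303 pairs with a lower member at B3LYP-D3(BJ)/def2-SVP, that member is still the lower at B3LYP-D3(BJ)/def2-TZVP in 286, the other one in none, and the call is too close in 17; this pair was itself counted. On a further pair from this class, estimate the difference at B3LYP-D3(BJ)/def2-TZVP by the one at B3LYP-D3(BJ)/def2-SVP; eight times out of ten the two lie within 1.2 kcal/mol; of the 303 ranked pairs the ranking survives in 286; one reaction energy alone shifts by 0.9 kcal/mol in the median, more than the 0.6 kcal/mol of a difference but short of double; the counts compare one setting with the other and give no verdict on either level. For this pair the rule is off by 0.8 kcal/mol, a miss within the 1.2 kcal/mol that covers eight pairs in ten; the (methoxycarbonyl)methyl member stays the lower member, at B3LYP-D3(BJ)/def2-SVP and at B3LYP-D3(BJ)/def2-TZVP.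

How often such an estimate holds was counted on some computed cases of the class; for further cases it may hold less often.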